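`N[C:4](N)=[N:2]O[C:5](=O)[OH:3]`

Which bonds have to be made and broken among N2, O3, C4 and C5 in `N[C:4](N)=[N:2]O[C:5](=O)[OH:3]>>N[C:4](N)([N:2]1O[C:5]1=O)[OH:3]`? The bonds that change in this step: a carbon-nitrogen bond forms, a carbon-oxygen bond forms, a carbon-oxygen bond breaks and a carbon-nitrogen double bond becomes a single bond; the members of its class, steps that start from one molecule, drawn from a public data set and recomputed here, share this pattern. The sorting looks at the changing bonds and at which of them share an atom, at nothing beyond in the molecule; the members hold up to 9 non-hydrogen atoms.

What stands at these atoms in the reactant? The molecule has no ring as drawn. C4 carries two amino groups and is joined to N2 by a double bond. N2 has one further neighbour, an unlabelled oxygen, and that oxygen bridges to C5. C5 is a carbonyl carbon: beside the bridging oxygen it holds a doubly bonded oxygen and the hydroxyl oxygen O3.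

Which atom meets which? The C5-N2 bond forms and the C4-O3 bond forms. The C5-O3 bond breaks, and C4-N2 drops to a single bond. At the saddle point, C4, N2, C5 and O3 make up a ring of four atoms.

What is new in the product? A three-membered ring of N2, the bridging oxygen and C5 now stands in the molecule, with the carbonyl group as its carbon member. C4 bears four single bonds, to the two amino nitrogens, to N2 and to the hydroxyl oxygen O3.

The two barriers told here count from the minimum at the reactant end of the path; in this class one molecule passes through the saddle point; all at B3LYP-D3(BJ)/def2-SVP in the gas phase, the geometries and harmonic frequencies too. A barrier with zero-point energy is the electronic barrier plus the change in the energy that vibrations retain at absolute zero. The electronic barrier of this step, 69.4 kcal/mol, becomes 66.9 kcal/mol with zero-point energy: the correction amounts to -2.5 kcal/mol. 64 steps counted for the class: a median correction of -2.2 kcal/mol, four in five between -3.2 kcal/mol and -1.3 kcal/mol; this step's correction lies inside that range. With 2.2 kcal/mol taken off, the electronic barrier met the barrier with zero-point energy within 1.0 kcal/mol in at least four of five counted steps; the same serves for a further step of the class. What the median correction gives here, 67.2 kcal/mol, misses the computed 66.9 kcal/mol by 0.3 kcal/mol: inside the margin.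

How often such an estimate holds was counted on some computed cases of the class; for further cases it may hold less often.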